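Let us start with what both paths share. On the board stand the sulfine `CC(=O)/[C:3](C)=[S+:9]/[O-:1]` and the alkyne `FC(F)(F)OC[C:7]#[CH:8]`. The sulfine carries an acetyl group and a methyl group on C3, and C3 is double-bonded to S9, which holds O1. The alkyne ends in C8, a carbon with one hydrogen, while C7 carries a methylene group with a trifluoromethoxy group on it. Whichever way the two molecules meet, C3 and O1 each take one alkyne carbon, two new bonds form, and a ring of five atoms closes, made of C3, S9, O1, C8 and C7. The C3-S9 bond drops to a single bond in the product, and the triple bond of the alkyne ends up as a double bond.

So the fork lies in the pairing alone. In one pairing C3 bonds to C7, the carbon with the side chain, and O1 bonds to C8: `CC(=O)/[C:3](C)=[S+:9]/[O-:1].FC(F)(F)OC[C:7]#[CH:8]>>CC(=O)[C@@:3]1(C)[S:9][O:1][CH:8]=[C:7]1COC(F)(F)F`. The substituted carbon at carbon path: this sulfine has two forms, and this step starts from the one with the larger group on carbon across from the oxygen; its barrier and reaction energy count from that form alone. In the other pairing C3 bonds to C8 and O1 bonds to C7: `CC(=O)/[C:3](C)=[S+:9]/[O-:1].FC(F)(F)OC[C:7]#[CH:8]>>CC(=O)[C@@:3]1(C)[S:9][O:1][C:7](COC(F)(F)F)=[CH:8]1`. The substituted carbon at oxygen path: this sulfine has two forms, and this step starts from the one with the larger group on carbon across from the oxygen; its barrier and reaction energy count from that form alone.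

We write what is open on the board as questions. At each saddle point, how far have the two new bonds come? How high is each barrier? And what differs in the charges on the reacting atoms when the two saddle points stand side by side?

We take the saddle points one at a time. By bond order is meant the Wiberg bond order in the IAO basis, by charge the IAO charge, at B3LYP-D3(BJ)/def2-SVP. At both of them the reacting atoms form a ring of five atoms, and the non-reacting carbonyl group on C3 is s-trans. For the pairing of C3 with C7, the optimised structure has C3-C7 at 2.32 Å and O1-C8 at 2.04 Å at the transition state of the substituted carbon at carbon path. How do those two bonds compare in progress? At the transition state of the substituted carbon at carbon path, O1-C8 and C3-C7 are about equally far along. The pairing of C3 with C8 comes to C3-C8 at 2.15 Å and O1-C7 at 2.19 Å at the transition state of the substituted carbon at oxygen path. Where do the two saddle points stand along their paths? The transition state is early in both paths.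

Now for the heights of these saddle points. Here the level is ωB97M-V/def2-TZVP//B3LYP-D3(BJ)/def2-SVP in the gas phase, energies are told in electronic energy and a barrier is measured from the separated molecules, save where something else is named. Side by side, going from the substituted carbon at oxygen path to the substituted carbon at carbon path raises the barrier in electronic energy above the separated molecules at ωB97M-V/def2-TZVP//B3LYP-D3(BJ)/def2-SVP in the gas phase by 2.0 kcal/mol, from 21.3 kcal/mol to 23.3 kcal/mol. The substituted carbon at oxygen path is favoured over the substituted carbon at carbon path, of the paths computed. Beside that pair of barriers we write one other pair: the barrier in electronic energy above the separated molecules at B3LYP-D3(BJ)/def2-SVP in the gas phase on the substituted carbon at oxygen path, 11.6 kcal/mol, is lower than that on the substituted carbon at carbon path, 12.9 kcal/mol.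

What about the two ring products, `CC(=O)[C@@]1(C)SOC=C1COC(F)(F)F` and `CC(=O)[C@]1(C)C=C(COC(F)(F)F)OS1`? The reaction energy in electronic energy between the separate, relaxed molecules of the two sides at ωB97M-V/def2-TZVP//B3LYP-D3(BJ)/def2-SVP in the gas phase on the substituted carbon at oxygen path, -52.6 kcal/mol, and that on the substituted carbon at carbon path, -51.6 kcal/mol, are about the same.

That brings us back to the saddle points and to the atoms that take part in the new bonds, starting with the sulfine carbon. The charge on C3 at the transition state of the substituted carbon at oxygen path, -0.15 e, and that at the transition state of the substituted carbon at carbon path, -0.17 e, are about the same. On the alkyne carbons, the pairing of C3 with C7 has a charge of -0.09 e on C7 at the transition state of the substituted carbon at carbon path and a charge of -0.10 e on C8. The pairing of C3 with C8 has a charge of -0.22 e on C8 at the transition state of the substituted carbon at oxygen path and a charge of 0.04 e on C7. That leaves the oxygen. The charge on O1 at the transition state of the substituted carbon at oxygen path, -0.70 e, is more negative than that at the transition state of the substituted carbon at carbon path, -0.65 e. Does the barrier go along with the charge on O1 at the transition state?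

In this pair the lower barrier in electronic energy above the separated molecules at ωB97M-V/def2-TZVP//B3LYP-D3(BJ)/def2-SVP in the gas phase goes with the more negative charge on O1 at the transition state.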